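The five-membered ring of `FC(F)(F)c1cccc([C:9]2=[CH:4][CH:3]=[CH:7][C@H:8]2[SiH3:6])c1` carries a silyl group on its saturated carbon C8. One neighbour of C8, C9, bears an aryl ring with a trifluoromethyl group; the other neighbour, C7, bears only hydrogen. The reaction as drawn is `FC(F)(F)c1cccc([C:9]2=[CH:4][CH:3]=[CH:7][C@H:8]2[SiH3:6])c1>>FC(F)(F)c1cccc([C:9]2=[CH:8][C@H:7]([SiH3:6])[CH:3]=[CH:4]2)c1`. As drawn, from left to right, this step is a [1,5]-sigmatropic shift of a silyl group around a cyclopentadiene ring. The silyl group leaves C8 for C7: Si6-C8 breaks and Si6-C7 forms. C8-C9 and C3-C4 rise to double bonds, while C7-C3 and C4-C9 drop to single bonds. The aryl ring stays on C9 on both sides.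

One would expect the silicon to bridge C8 and C7 at the transition state. The forecaster reasoned that silicon is large and polarisable. It reasoned that long, weak bonds from silicon to carbon would bridge easily. The barrier should therefore lie below that of a hydrogen shift across the same ring. The forecaster judged that the remote aryl group would offer the transition state no special stabilisation.

The balance between the two isomers would depend on conjugation. The forecaster assumed that the aryl group would stay conjugated with the ring diene in both. It reasoned that C9 at a terminus of the diene would extend the conjugated chain linearly in the reactant. C9 inside the diene should give a slightly less favourable cross-conjugated arrangement in the product. Moving the silyl group away from the aryl side should bring a small gain in return. The forecaster expected these effects to nearly cancel, with conjugation mattering a bit more. The product should then lie above the reactant.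

The level is ωB97M-V/def2-TZVP//B3LYP-D3(BJ)/def2-SVP in the gas phase and the energies are given in electronic energy, unless something else is named; a barrier is counted from the reactant at its lowest located minimum. The calculation gives the step a barrier of 12.6 kcal/mol in electronic energy above the reactant at its lowest located minimum at ωB97M-V/def2-TZVP//B3LYP-D3(BJ)/def2-SVP in the gas phase. Concerning the height of the climb, the blind forecast of 16.0 kcal/mol for the barrier in electronic energy above the reactant at its lowest located minimum at ωB97M-V/def2-TZVP//B3LYP-D3(BJ)/def2-SVP in the gas phase lies 3.4 kcal/mol over the calculated value.

Zero-point energy is the energy that a molecule keeps in its vibrations even in the lowest vibrational state. Including this term gives a barrier of 12.2 kcal/mol in electronic energy with zero-point energy above the reactant at its lowest located minimum at ωB97M-V/def2-TZVP//B3LYP-D3(BJ)/def2-SVP in the gas phase. For enthalpy, the step has a barrier of 11.8 kcal/mol in enthalpy above the reactant at its lowest located minimum at ωB97M-V/def2-TZVP//B3LYP-D3(BJ)/def2-SVP in the gas phase. In free energy, the step comes to a barrier of 12.9 kcal/mol in free energy (harmonic, 1 atm) above the reactant at its lowest located minimum at ωB97M-V/def2-TZVP//B3LYP-D3(BJ)/def2-SVP in the gas phase. The treatment of low modes enters next, with a barrier of 12.7 kcal/mol in free energy (low modes after Grimme, 1 atm) above the reactant at its lowest located minimum at ωB97M-V/def2-TZVP//B3LYP-D3(BJ)/def2-SVP in the gas phase. The standard state comes last, and the harmonic treatment there yields a barrier of 12.9 kcal/mol in free energy (harmonic, 1 M) above the reactant at its lowest located minimum at ωB97M-V/def2-TZVP//B3LYP-D3(BJ)/def2-SVP in the gas phase. The treatment of low modes yields a barrier of 12.7 kcal/mol in free energy (low modes after Grimme, 1 M) above the reactant at its lowest located minimum at ωB97M-V/def2-TZVP//B3LYP-D3(BJ)/def2-SVP in the gas phase.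

What remains is where the step leads. The path ends with a 0.7 kcal/mol reaction energy in electronic energy between the minima at the two ends of the path at ωB97M-V/def2-TZVP//B3LYP-D3(BJ)/def2-SVP in the gas phase. The same path shows a 1.8 kcal/mol reaction energy in electronic energy between the minima at the two ends of the path at B3LYP-D3(BJ)/def2-SVP in the gas phase. The two sides have a 0.8 kcal/mol reaction energy in electronic energy between the separate, relaxed molecules of the two sides at ωB97M-V/def2-TZVP//B3LYP-D3(BJ)/def2-SVP in the gas phase. The blind forecast of 1.0 kcal/mol for the reaction energy in electronic energy between the separate, relaxed molecules of the two sides at ωB97M-V/def2-TZVP//B3LYP-D3(BJ)/def2-SVP in the gas phase lies 0.2 kcal/mol over the calculated value and counts as a hit.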